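Start with what the forecaster had in front of it, and with what it lacked. You get the same view for the moment: the structures, the bonds that change, and no number from the calculation. Here is the reaction: `[CH2:3]=[N+:6]=[N-:4].CC(=O)c1ccc([C:9]#[CH:7])cc1>>CC(=O)c1ccc([C:9]2=[CH:7][CH2:3][N:6]=[N:4]2)cc1`. The step drawn here, read from left to right, is a 1,3-dipolar cycloaddition of a diazo compound to an alkyne. Partner A is `[CH2:3]=[N+:6]=[N-:4]`, which bears C3, N4 and N6, and partner B is `[CH:7]#[C:9]c1ccc(C(C)=O)cc1`, which bears C7 and C9.

What can you read off the drawing? Two bonds form, C3-C7 and N4-C9, and a ring of five atoms closes, made of C3, C7, C9, N4 and N6. C3-N6 drops to a single bond, and C7-C9 drops from a triple to a double bond. The benzene ring on C9 carries an acetyl group para to the alkyne.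

Now put yourself in the forecaster's place. How high should the barrier be? The forecaster reasoned that the acetyl group would leave the triple bond conjugated with an electron-poor arene. It reasoned that this should lower the alkyne's empty orbital and pull the barrier somewhat below that of a plain alkyne. The forecaster argued that the dipole would still have to bend and the linear alkyne would have to distort, and that both would cost energy. From these thoughts it guessed a figure.

How would the two forming bonds compare? The forecaster inferred that C3-C7 would be the more advanced, driven by the strongest orbital interaction. The forecaster expected N4-C9 to trail because the nitrogen end should be the weaker nucleophilic site and C9 should carry the aryl group. It guessed a length for each. And the look of the transition state? The forecaster reasoned that the step would be strongly exothermic, and that the transition state should be early.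

Now the calculation, and the height of the climb comes first. Unless something else is named, an energy here is an enthalpy at ωB97M-V/def2-TZVP on geometries from B3LYP-D3(BJ)/def2-SVP in the gas phase, and a barrier is counted from the separated molecules. What does the climb consist of? Bending each partner costs energy, and their contact at the transition state pays some of it back. The electronic distortion energy of partner A at B3LYP-D3(BJ)/def2-SVP in the gas phase, 13.6 kcal/mol, is larger than that of partner B, 7.8 kcal/mol. The 13.6 kcal/mol of electronic energy to distort partner A, the 7.8 kcal/mol of electronic energy to distort partner B and the electronic interaction energy of -9.9 kcal/mol between them add up to the barrier of 11.5 kcal/mol in electronic energy above the separated molecules at B3LYP-D3(BJ)/def2-SVP in the gas phase. For the step as a whole, the calculation gives a barrier of 16.6 kcal/mol in enthalpy above the separated molecules at ωB97M-V/def2-TZVP//B3LYP-D3(BJ)/def2-SVP in the gas phase. The blind forecast of 15.0 kcal/mol for the barrier in enthalpy above the separated molecules at ωB97M-V/def2-TZVP//B3LYP-D3(BJ)/def2-SVP in the gas phase was 1.6 kcal/mol too low, which counts as a hit.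

Which frontier pairing do the two partners offer? The gap from the HOMO of partner B to the LUMO of partner A at B3LYP-D3(BJ)/def2-SVP, 5.5 eV, is larger than the gap from the HOMO of partner A to the LUMO of partner B at B3LYP-D3(BJ)/def2-SVP, 4.0 eV.

Turn next to the geometry of the saddle point, which has a single imaginary frequency of 457i cm-1. The path runs in one stage. Take the carbon-carbon contact. The optimised structure has C3-C7 at 2.15 Å at the transition state. The forecast of 2.20 Å for C3-C7 was 0.05 Å too long, which counts as a hit. For comparison, the closed ring has C3-C7 at 1.49 Å at the product end of the path.

What about the carbon-nitrogen contact? The same structure shows N4-C9 at 2.56 Å at the transition state. The forecast of 2.55 Å for N4-C9 was 0.01 Å too short, which counts as a hit. The closed ring has N4-C9 at 1.44 Å at the product end of the path.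

Lengths are one measure, and bond orders are another. The charges are IAO charges and the bond orders are of Wiberg's kind, in the IAO basis, at B3LYP-D3(BJ)/def2-SVP. The two new contacts show C3-C7 with a bond order of 0.35 at the transition state and N4-C9 with a bond order of 0.17. Among the bonds present from the start, you find C3-N6 with a bond order of 1.30, C7-C9 with a bond order of 2.51 and N6-N4 with a bond order of 2.34.

Where does the motion across the saddle point go? C3-C7 makes up 79% of the stretching of the two forming bonds in the imaginary mode, and N4-C9 makes up 21% of the stretching of the two forming bonds in the imaginary mode.

How far have the new bonds come? C3-C7 stands at 33% of its change in bond order at the transition state, and N4-C9 stands at 16% of its change in bond order. The two forming bonds have made 25% of their change in bond order on average. The blind forecast that the transition state would be early holds: this is an early transition state.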